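`CC[CH:5]=[C:9]=O.O=[C:6]=[CH:8]Br`

Two bonds have to be made: C5-C6 forms between the two molecules, and C9-C8 forms between them as well. Nothing is broken outright: C5-C9 drops to a single bond, and C8-C6 drops to a single bond.

The two molecules are ethylketene, `CC[CH:5]=[C:9]=O`, and bromoketene, `O=[C:6]=[CH:8]Br`. Each is a short chain of two carbons and an oxygen, joined by two adjacent double bonds. In ethylketene, C5 is the end carbon: it carries one hydrogen and the ethyl group, and C9 is the carbon that holds the oxygen. In bromoketene, C8 is the end carbon: it carries one hydrogen and the bromine, and C6 is the carbon that holds the oxygen.

Look at how the atoms pair up. The ethyl-bearing carbon C5 joins the oxygen-bearing carbon of the partner, and the oxygen-bearing carbon C9 joins the bromine-bearing carbon of the partner. Each molecule therefore gives the new ring one substituted carbon and one carbonyl carbon, and the two kinds alternate around it.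

The product is `CC[C@H:5]1[C:9](=O)[C@H:8](Br)[C:6]1=O`, a ring of four carbons running C5, C6, C8, C9 and back to C5. Both oxygens stay on their carbons as ketone groups, so C6 and C9 stand opposite each other in the ring. The ethyl group stays on C5 and the bromine stays on C8, and these two ring carbons also stand opposite each other. Each of them keeps its hydrogen and now sits between the two ketone groups. The drawing of the product fixes the configuration at both C5 and C8.

40 reactions that we have computed ourselves make up a card of this reaction's class: each, as drawn, a [2+2] cycloaddition of two ketenes to a cyclobutane-1,3-dione, each with a path that joins its two ends; all of them pair two ketenes with at most one group each. The level is ωB97M-V/def2-TZVP//B3LYP-D3(BJ)/def2-SVP in the gas phase, the energies are electronic, and a barrier counts from the separated molecules. The card's barriers have a median of 16.1 kcal/mol; eight of ten lie between 8.6 kcal/mol and 20.6 kcal/mol. How far such an estimate carries, the members show: left out in turn and given the median of the others, they are missed by 4.3 kcal/mol on the mean; for 25% of them the estimate lies within two kcal/mol. This reaction's own estimate, made without it, is 16.5 kcal/mol. The calculation gives a barrier of 12.0 kcal/mol. This barrier lies inside the span in which eight of ten of the card's barriers lie. The estimate missed by 4.5 kcal/mol, too high; that is about as large as the card's mean error of 4.3 kcal/mol. At the saddle point, for C5-C6 the card's middle eight tenths run from 1.70 Å to 1.91 Å, the card's estimate is 1.76 Å, the calculated length 1.70 Å; for C9-C8 the card's middle eight tenths run from 2.57 Å to 2.84 Å, the card's estimate is 2.71 Å, the calculated length 2.67 Å. By how far its bonds have changed, this is a central transition state.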